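All four paths start from the same two molecules, the chlorinated diene `Cl[C:9]([CH:8]=[CH2:5])=[CH2:2]` and the alkene `CNC(=O)[CH:4]=[CH2:1]`. In the diene, C9 carries the chlorine, and C2 and C5 are the two methylene ends. In the alkene, C4 carries the methylamide group and C1 is the methylene end. Each path closes two new bonds between these ends, and the paths differ in which end meets which. On the two para paths, C5 bonds to C4 and C2 bonds to C1, as in `Cl[C:9]([CH:8]=[CH2:5])=[CH2:2].CNC(=O)[CH:4]=[CH2:1]>>CNC(=O)[C@@H:4]1[CH2:5][CH:8]=[C:9](Cl)[CH2:2][CH2:1]1`. On the two meta paths, C5 bonds to C1 and C2 bonds to C4, as in `Cl[C:9]([CH:8]=[CH2:5])=[CH2:2].CNC(=O)[CH:4]=[CH2:1]>>CNC(=O)[C@@H:4]1[CH2:2][C:9](Cl)=[CH:8][CH2:5][CH2:1]1`.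

The rest of the bond change is shared. C8-C9 rises to a double bond. C5-C8 drops to a single bond, C9-C2 drops to a single bond, and C4-C1 drops to a single bond. A six-membered ring results, with the chlorine on its double bond. The para paths end in `CNC(=O)[C@@H]1CC=C(Cl)CC1` (endo) and `CNC(=O)[C@H]1CC=C(Cl)CC1` (exo); the meta paths, endo and exo alike, end in `CNC(=O)[C@H]1CCC=C(Cl)C1`. The para products as drawn are mirror images, but the hand is arbitrary, since each path gives both enantiomers of its product. Each transition state has a ring of six reacting atoms, and in each the amide carbonyl group is s-cis to the reacting C4-C1 double bond. The names endo and exo divide each pairing in two.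

Three questions stand open. What does each transition state look like, how high is each barrier, and what sets the four paths apart?

By bond order is meant the Wiberg bond order in the IAO basis, at B3LYP-D3(BJ)/def2-SVP. The endo para structure comes to 2.43 Å for C5-C4 and 2.12 Å for C2-C1 at the transition state of the endo para path. There, C5-C4 stands at 27% of its change in bond order, and C2-C1 stands at 42% of its change in bond order. Turning to the other pairing, the exo meta structure has 2.14 Å for C5-C1 and 2.39 Å for C2-C4 at the transition state of the exo meta path. In this structure, C5-C1 stands at 40% of its change in bond order, and C2-C4 stands at 29% of its change in bond order. The endo meta structure shows 2.15 Å for C5-C1 and 2.38 Å for C2-C4 at the transition state of the endo meta path. Here, C5-C1 stands at 41% of its change in bond order, and C2-C4 stands at 29% of its change in bond order. Back on the para pairing, the exo structure has 2.45 Å for C5-C4 and 2.10 Å for C2-C1 at the transition state of the exo para path. In it, C5-C4 stands at 27% of its change in bond order, and C2-C1 stands at 43% of its change in bond order.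

Now the energies of these four structures. The level is ωB97M-V/def2-TZVP//B3LYP-D3(BJ)/def2-SVP in the gas phase and the energies are given in electronic energy, unless something else is named; a barrier is counted from the separated molecules. The calculation gives a barrier of 18.0 kcal/mol in electronic energy above the separated molecules at ωB97M-V/def2-TZVP//B3LYP-D3(BJ)/def2-SVP in the gas phase on the endo para path. Beside it stands a barrier of 17.0 kcal/mol in electronic energy above the separated molecules at ωB97M-V/def2-TZVP//B3LYP-D3(BJ)/def2-SVP in the gas phase on the exo meta path. Then comes a barrier of 18.0 kcal/mol in electronic energy above the separated molecules at ωB97M-V/def2-TZVP//B3LYP-D3(BJ)/def2-SVP in the gas phase on the endo meta path. The fourth figure is a barrier of 16.6 kcal/mol in electronic energy above the separated molecules at ωB97M-V/def2-TZVP//B3LYP-D3(BJ)/def2-SVP in the gas phase on the exo para path.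

How do the exo paths stand to each other? Set side by side, the barrier in electronic energy above the separated molecules at ωB97M-V/def2-TZVP//B3LYP-D3(BJ)/def2-SVP in the gas phase of the exo meta path and that of the exo para path lie 0.4 kcal/mol apart, which counts as about the same. The exo para path and the exo meta path lie too close to name a winner. What of the endo paths? The barrier in electronic energy above the separated molecules at ωB97M-V/def2-TZVP//B3LYP-D3(BJ)/def2-SVP in the gas phase on the exo para path, 16.6 kcal/mol, is lower than that on the endo meta path, 18.0 kcal/mol. For the other endo path, going from the exo para path to the endo para path raises the barrier in electronic energy above the separated molecules at ωB97M-V/def2-TZVP//B3LYP-D3(BJ)/def2-SVP in the gas phase by 1.4 kcal/mol, from 16.6 kcal/mol to 18.0 kcal/mol. Between the two endo paths, the barrier in electronic energy above the separated molecules at ωB97M-V/def2-TZVP//B3LYP-D3(BJ)/def2-SVP in the gas phase on the endo meta path, 18.0 kcal/mol, and that on the endo para path, 18.0 kcal/mol, are about the same.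

Where do the transition states lie on their paths? In the calculation, the transition state is early in all four paths. How do the two new bonds of the exo para path stand to each other? C2-C1 is further along than C5-C4 at the transition state of the exo para path.

What remains is the energy of the products. In rising order of the reaction energy in electronic energy between the separate, relaxed molecules of the two sides at ωB97M-V/def2-TZVP//B3LYP-D3(BJ)/def2-SVP in the gas phase: the endo para path, -48.5 kcal/mol, and the exo para path, -48.5 kcal/mol, and the endo meta path, -48.3 kcal/mol, and the exo meta path, -48.3 kcal/mol, about the same.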